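What does the forecaster have in front of it? It sees the structures, the bonds that change, the level and the medium; it sees no number from the calculation. We put the same drawing on the board: `c1ccc([N-:7][N+:6]#[CH:1])cc1.O=C(C(F)(F)F)[CH:8]=[CH2:4]>>O=C(C(F)(F)F)[C@@H:8]1[CH:1]=[N:6][N:7](c2ccccc2)[CH2:4]1`. The step drawn here, read from left to right, is a 1,3-dipolar cycloaddition of a nitrile imine to an alkene. Partner A is `[CH:1]#[N+:6][N-:7]c1ccccc1`, which bears C1, N6 and N7, and partner B is `[CH2:4]=[CH:8]C(=O)C(F)(F)F`, which bears C4 and C8. On the drawing C1 joins C8 and N7 joins C4, so two bonds form and a five-membered ring closes. C8-C4 drops to a single bond, and C1-N6 drops from a triple to a double bond. C8 carries the carbonyl group with its trifluoromethyl group, C4 is the methylene end of the alkene, and the phenyl group stays on N7.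

The forecaster reasoned that the trifluoromethyl ketone would make the alkene a good acceptor. It reasoned that the dipole with its phenyl group would be electron-rich and would donate into the alkene. The forecaster judged C4 to be the most electrophilic alkene carbon. N7-C4 should therefore be the more advanced bond, and the forecaster expected C1-C8 to stay the longer of the two. The forecaster expected the addition to be strongly exothermic. It argued that placing the acyl group on the ring carbon next to C1 would be a less favourable electronic pairing and would add to the barrier. The forecaster guessed a barrier above the complex from these two considerations. The forecaster concluded that the transition state would be early since the step should be strongly downhill and the forming bonds still long.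

Now we turn to the calculation, and we start at the saddle point, which has a single imaginary frequency of 322i cm-1. The path runs in one stage. Take the new carbon-carbon bond: the path runs to a C1-C8 distance of 1.53 Å at the product end of the path, and the saddle point has a C1-C8 distance of 2.37 Å at the transition state. The forecast of 2.40 Å for C1-C8 came out 0.03 Å too long, which counts as a hit. The new bond at N7 reaches an N7-C4 distance of 1.47 Å at the product end of the path, and the saddle point has an N7-C4 distance of 2.27 Å at the transition state. The forecast of 2.20 Å for N7-C4 came out 0.07 Å too short, which counts as a hit.

Next we want energies. The setting, unless another is named: electronic energy, ωB97M-V/def2-TZVP//B3LYP-D3(BJ)/def2-SVP, the gas phase, with a barrier measured from the complex of the two partners. How high is the climb? The barrier in electronic energy above the complex of the two partners in the gas phase, always with the saddle point and the minima on both sides as optimised at B3LYP-D3(BJ)/def2-SVP, comes to 4.8 kcal/mol at B3LYP-D3(BJ)/def2-SVP, 7.8 kcal/mol at M06-2X/def2-TZVP, 3.6 kcal/mol at PBE0-D3(BJ)/def2-SVP, 6.9 kcal/mol at ωB97X-D/6-311+G(d,p) and 6.6 kcal/mol at ωB97M-V/def2-TZVP. The blind forecast of 10.0 kcal/mol for the barrier in electronic energy above the complex of the two partners at ωB97M-V/def2-TZVP//B3LYP-D3(BJ)/def2-SVP in the gas phase came out 3.4 kcal/mol too high. The step as drawn carries a -58.9 kcal/mol reaction energy at ωB97M-V/def2-TZVP//B3LYP-D3(BJ)/def2-SVP in the gas phase, in electronic energy, between the minima at the two ends of the path.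

What does it cost to bring the two partners into shape? The electronic distortion energy of partner B at B3LYP-D3(BJ)/def2-SVP in the gas phase, 3.5 kcal/mol, is smaller than that of partner A, 10.5 kcal/mol. Against that stands an electronic interaction energy of -16.7 kcal/mol between the two distorted partners at the transition state at B3LYP-D3(BJ)/def2-SVP in the gas phase. Which pair of frontier orbitals lies closer? The gap from the HOMO of partner A to the LUMO of partner B at B3LYP-D3(BJ)/def2-SVP, 3.3 eV, is smaller than the gap from the HOMO of partner B to the LUMO of partner A at B3LYP-D3(BJ)/def2-SVP, 6.4 eV.

Before we go on to the bonds, we fix our terms: by bond order is meant the Wiberg bond order in the IAO basis, by charge the IAO charge, at B3LYP-D3(BJ)/def2-SVP. And the charge on each partner? Partner A has given up 0.12 e of charge at the transition state, and partner B has taken up 0.12 e of charge at the transition state.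

Now the bonds themselves. The new ones stand at C1-C8 with a bond order of 0.21 at the transition state and N7-C4 with a bond order of 0.26. The neighbouring bonds stand at C1-N6 with a bond order of 2.15, C8-C4 with a bond order of 1.59 and N6-N7 with a bond order of 1.42. How far along does that put the two new bonds? C1-C8 has covered 21% of the way to its product bond order, and N7-C4 has covered 25% of the way to its product bond order. On average the two forming bonds stand at 23% of their change in bond order. N7-C4 and C1-C8 are about equally far along at the transition state. The blind forecast that the transition state would be early holds: this is an early transition state.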